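Take the ring of six reacting atoms at the saddle point of this step, `O=[N+]([O-])/[CH:4]=[CH:2]/[CH:7]=[CH2:8].Brc1ccc(C[CH:9]=[O:5])cc1>>O=[N+]([O-])[C@H:4]1[CH:2]=[CH:7][CH2:8][C@H:9](Cc2ccc(Br)cc2)[O:5]1`. Walk round it with me: C4, which carries the nitro group, then C2, C7 and C8 of the chain, then C9 and O5 of the aldehyde, and back to C4. The calculation classes this saddle point as exo. What must change in that ring? Two bonds form, C8-C9 and C4-O5. C7-C2 rises to a double bond. C8-C7 drops to a single bond, C2-C4 drops to a single bond, and C9-O5 drops to a single bond.

The step drawn here, read from left to right, is a hetero-Diels-Alder reaction of a diene with a heterodienophile.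

The saddle point and the minima on both sides were optimised at B3LYP-D3(BJ)/def2-SVP, and every other level you meet today is a single point on those structures. So you have two questions. How high is the barrier, and how far does the number differ from level to level?

The level is B3LYP-D3(BJ)/def2-SVP in the gas phase, the energies are given in electronic energy and a barrier is counted from the separated molecules, unless something else is named. For this step the calculation arrives at a barrier that comes to 19.9 kcal/mol in electronic energy above the separated molecules at B3LYP-D3(BJ)/def2-SVP in the gas phase. Across the whole step you have a reaction energy that comes to -32.2 kcal/mol in electronic energy between the separate, relaxed molecules of the two sides at B3LYP-D3(BJ)/def2-SVP in the gas phase.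

Now take B3LYP/6-31G(d). What stands there? The step carries a barrier that comes to 30.1 kcal/mol in electronic energy above the separated molecules at B3LYP/6-31G(d)//B3LYP-D3(BJ)/def2-SVP in the gas phase. Its overall balance is a reaction energy that comes to -23.2 kcal/mol in electronic energy between the separate, relaxed molecules of the two sides at B3LYP/6-31G(d)//B3LYP-D3(BJ)/def2-SVP in the gas phase. Going from B3LYP-D3(BJ)/def2-SVP to B3LYP/6-31G(d)//B3LYP-D3(BJ)/def2-SVP, in electronic energy in the gas phase, raises the barrier, counted from the separated molecules, by 10.2 kcal/mol.

Next, return to the level of the geometry and change the basis set alone, which brings you to B3LYP-D3(BJ)/def2-TZVP. Here you find a barrier that comes to 25.0 kcal/mol in electronic energy above the separated molecules at B3LYP-D3(BJ)/def2-TZVP//B3LYP-D3(BJ)/def2-SVP in the gas phase. The overall balance is a reaction energy that comes to -24.1 kcal/mol in electronic energy between the separate, relaxed molecules of the two sides at B3LYP-D3(BJ)/def2-TZVP//B3LYP-D3(BJ)/def2-SVP in the gas phase. Going from B3LYP-D3(BJ)/def2-SVP to B3LYP-D3(BJ)/def2-TZVP//B3LYP-D3(BJ)/def2-SVP, in electronic energy in the gas phase, raises the barrier, counted from the separated molecules, by 5.1 kcal/mol.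

Keep that basis set and change the functional: what does M06-2X/def2-TZVP give? The step now carries a barrier that comes to 26.2 kcal/mol in electronic energy above the separated molecules at M06-2X/def2-TZVP//B3LYP-D3(BJ)/def2-SVP in the gas phase. Beside it stands a reaction energy that comes to -32.8 kcal/mol in electronic energy between the separate, relaxed molecules of the two sides at M06-2X/def2-TZVP//B3LYP-D3(BJ)/def2-SVP in the gas phase. Going from B3LYP-D3(BJ)/def2-SVP to M06-2X/def2-TZVP//B3LYP-D3(BJ)/def2-SVP, in electronic energy in the gas phase, raises the barrier, counted from the separated molecules, by 6.3 kcal/mol.

Keep that basis set and take one more functional. You read a barrier that comes to 27.7 kcal/mol in electronic energy above the separated molecules at ωB97X-D/def2-TZVP//B3LYP-D3(BJ)/def2-SVP in the gas phase. With it comes a reaction energy that comes to -30.9 kcal/mol in electronic energy between the separate, relaxed molecules of the two sides at ωB97X-D/def2-TZVP//B3LYP-D3(BJ)/def2-SVP in the gas phase. Going from B3LYP-D3(BJ)/def2-SVP to ωB97X-D/def2-TZVP//B3LYP-D3(BJ)/def2-SVP, in electronic energy in the gas phase, raises the barrier, counted from the separated molecules, by 7.8 kcal/mol.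

Last, hold that functional and go back to the basis set of the geometry. The step shows a barrier that comes to 23.2 kcal/mol in electronic energy above the separated molecules at ωB97X-D/def2-SVP//B3LYP-D3(BJ)/def2-SVP in the gas phase. Its overall balance is a reaction energy that comes to -38.3 kcal/mol in electronic energy between the separate, relaxed molecules of the two sides at ωB97X-D/def2-SVP//B3LYP-D3(BJ)/def2-SVP in the gas phase. Going from B3LYP-D3(BJ)/def2-SVP to ωB97X-D/def2-SVP//B3LYP-D3(BJ)/def2-SVP, in electronic energy in the gas phase, raises the barrier, counted from the separated molecules, by 3.3 kcal/mol.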